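Bonds to keep straight in `N#CC/C=[C:1]1/[CH2:5][C:9](=O)[O:4]1>>N#CCC=[C:1]=[O:4].O=[C:9]=[CH2:5]`: C5-C1 and C9-O4 break, C5-C9 rises to a double bond, and O4-C1 rises to a double bond. As drawn, from left to right, this step is a [2+2] cycloreversion of a 4-alkylidene beta-lactone to two ketenes.

The reactant `N#CC/C=[C:1]1/[CH2:5][C:9](=O)[O:4]1` is a four-membered ring of C1, C5, C9 and O4. Going round it, C1 is joined to C5 and O4 by single bonds and carries an exocyclic double bond to an unlabelled alkene carbon. That alkene carbon bears one hydrogen and a methylene group, and the methylene group ends in the cyano group. The cyano group stands on none of the reacting atoms, and its bonds stay as drawn on both sides. C5 is a ring methylene with two hydrogens, bonded to C1 and C9. C9 is the lactone carbonyl carbon: it holds an exocyclic oxygen by a double bond, and its single bond to the ring oxygen O4 completes the ester link. O4 is bonded to the two ring carbons C1 and C9 and bears no hydrogen.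

The ring is cut across two opposite sides, C5-C1 on one and C9-O4 on the other. On the right stand two ketenes. In `N#CCC=[C:1]=[O:4]`, C1 now bears O4 by a double bond, beside its double bond to the alkene carbon, and the chain with the cyano group stays on that alkene carbon. In `[CH2:5]=[C:9]=O`, C9 now bears C5 by a double bond, beside its carbonyl oxygen, and C5 is a terminal methylene end with its two hydrogens.

Gas phase, electronic energies, barriers from the reactant at its lowest located minimum; the geometries come from B3LYP-D3(BJ)/def2-SVP. From B3LYP-D3(BJ)/def2-SVP to ωB97M-V/def2-TZVP this step's barrier goes from 46.0 kcal/mol to 46.5 kcal/mol: by +0.5 kcal/mol. Its class, 55 steps computed alike, has a median of +2.0 kcal/mol for that change, with eight of ten from +0.8 kcal/mol to +3.6 kcal/mol: this step lies under the lower end of that span. Add the class's median to a barrier at B3LYP-D3(BJ)/def2-SVP: in eight of ten or more of these steps the sum lay within 1.6 kcal/mol of the barrier at ωB97M-V/def2-TZVP; on a next step of the class allow for as much. For this step too the sum came within the allowance: 48.0 kcal/mol, 1.5 kcal/mol from its barrier at ωB97M-V/def2-TZVP; that allowance is the span's longer side: a step can lie beyond the nearer end of the span and within the allowance; taken as it is, the barrier at B3LYP-D3(BJ)/def2-SVP misses that at ωB97M-V/def2-TZVP by 0.5 kcal/mol; this step is one of the 55 steps counted.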